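A single group differs between the two dienes: `CO[C:3]([C:1](C)=[CH2:7])=[CH2:2]`, the methoxy member, carries a methoxy group on C3, and `C[C:1](=[CH2:7])[C:3](Cl)=[CH2:2]`, the chloro member, carries a chlorine atom there. The rest of the diene is identical, and the partner in both cases is `c1coc([CH:4]=[O:8])n1`. For the methoxy member the step is drawn as `CO[C:3]([C:1](C)=[CH2:7])=[CH2:2].c1coc([CH:4]=[O:8])n1>>CO[C:3]1=[C:1](C)[CH2:7][C@@H:4](c2ncco2)[O:8][CH2:2]1`. Two bonds form, C7-C4 and C2-O8, and a six-membered ring closes. Then C1-C3 rises to a double bond, while C7-C1, C3-C2 and C4-O8 each drop to a single bond.

The group stands on C3, an atom that takes neither new bond. C3 is joined directly to C2, one end of C2-O8, and C1 lies between C3 and C7. What does the swap of groups do to the barrier? What happens to each new bond at the saddle point, and what charge sits on C2?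

For the energies, unless something else is named, barriers are counted from the separated molecules and given in electronic energy, in the gas phase, at ωB97M-V/def2-TZVP//B3LYP-D3(BJ)/def2-SVP. From the methoxy member to the chloro member the barrier in electronic energy above the separated molecules at ωB97M-V/def2-TZVP//B3LYP-D3(BJ)/def2-SVP in the gas phase goes down by 2.9 kcal/mol, from 24.2 kcal/mol to 21.3 kcal/mol.

Now the saddle points. For the charges, bond orders are Wiberg bond orders in the IAO basis and charges are IAO charges, at B3LYP-D3(BJ)/def2-SVP. The calculation has the reacting atoms in a ring of six atoms at the transition state of each member, endo in both cases. As for its place along the path, the transition state is central in both members. The group stands beside C2, and the bond to ask about next is C2-O8. C2-O8 at the transition state of the chloro member, 1.99 Å, is shorter than that bond at the transition state of the methoxy member, 2.03 Å. And C7-C4, the other new bond? C7-C4 at the transition state of the chloro member, 2.07 Å, is longer than that bond at the transition state of the methoxy member, 1.99 Å.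

What charge does C2 carry in each member? The charge on C2 at the transition state of the methoxy member, -0.19 e, is more negative than that at the transition state of the chloro member, -0.14 e. At the other reacting atoms, the two members are about the same in the charge on C7, the charge on C4 and the charge on O8, all at the transition state.

Where does each step end? The new ring carries the group on C3, at one end of the C1-C3 double bond. In the calculation, the reaction energy in electronic energy between the separate, relaxed molecules of the two sides at ωB97M-V/def2-TZVP//B3LYP-D3(BJ)/def2-SVP in the gas phase for the methoxy member, -24.3 kcal/mol, is higher than that for the chloro member, -30.8 kcal/mol. For these same structures, the barrier in electronic energy above the separated molecules at B3LYP-D3(BJ)/def2-SVP in the gas phase for the chloro member, 16.2 kcal/mol, is lower than that for the methoxy member, 18.9 kcal/mol.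

Does the barrier go along with the C7-C4 distance at the transition state here?

In this pair the lower barrier in electronic energy above the separated molecules at ωB97M-V/def2-TZVP//B3LYP-D3(BJ)/def2-SVP in the gas phase goes with the longer C7-C4 distance at the transition state.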